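In the reactant `N#CC[C:4]([CH:1]=[CH2:8])=[N+:3]=[N-:7]`, C4 carries three groups: a diazo unit, with N3 bonded to C4 and N7 at the open end; a vinyl group, attached through C1 and ending in the methylene carbon C8; and a cyanomethyl group. N3 bears a formal plus charge and N7 a formal minus charge. The product is `N#CC[C:4]1=[CH:1][CH2:8][N:7]=[N:3]1`. As drawn, from left to right, this step is a 1,5-electrocyclisation of a vinyldiazo compound to a 3H-pyrazole. The chain C8, C1, C4, N3, N7 has five atoms, and its two ends meet: C8-N7 forms and closes a five-membered ring of three carbons and two nitrogens. C1-C4 rises to a double bond, and C8-C1 and C4-N3 drop to single bonds. C8 is now a ring methylene bonded to N7, and the product carries no formal charges. Barriers from the reactant at its lowest located minimum, in electronic energy, in the gas phase, on geometries optimised at B3LYP-D3(BJ)/def2-SVP. From B3LYP-D3(BJ)/def2-SVP to B3LYP-D3(BJ)/def2-TZVP this step's barrier goes from 25.5 kcal/mol to 25.2 kcal/mol: by -0.3 kcal/mol. Over 65 steps of the class, computed alike, that change has a median of +0.1 kcal/mol; its middle eight tenths run from -0.6 kcal/mol to +0.3 kcal/mol: this step lies inside that span. The class's median move is small, +0.1 kcal/mol, so it is the allowance that counts; for a next step computed alike expect the barrier at B3LYP-D3(BJ)/def2-TZVP within 0.7 kcal/mol of its barrier at B3LYP-D3(BJ)/def2-SVP plus the class's median: it held in eight of ten or more of these steps. If nothing is added, this step's barrier at B3LYP-D3(BJ)/def2-SVP is 0.3 kcal/mol off the one at B3LYP-D3(BJ)/def2-TZVP; once the median is added the distance is 0.4 kcal/mol (the sum: 25.6 kcal/mol): within the allowance; on this step the median added makes the miss larger, not smaller. The 65 steps counted include this step.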